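What sits on the reacting atoms? The dipole `C/[N+:4]([CH2-:3])=[CH:1]/C` has a methyl on N4, a bare methylene end at C3 and a methyl on C1. The alkene `C[C:2](C)=[CH:5]C(F)F` has two methyls on C2 and the difluoromethyl group on C5. The other alkene, `C[C:2](C)=[CH:5]CC#N`, has the cyanomethyl group on C5 in that place, and the rest of the pair is identical. The whole step for the difluoromethyl member is `C/[N+:4]([CH2-:3])=[CH:1]/C.C[C:2](C)=[CH:5]C(F)F>>C[N:4]1[CH2:3][C:2](C)(C)[C@H:5](C(F)F)[C@@H:1]1C`. Two bonds form, C1-C5 and C3-C2, and the product holds a ring of five atoms. The varied group therefore stands on an atom that gains a bond. In the difluoromethyl member, the carbon attached to C5 carries two fluorines. In the cyanomethyl member, that carbon is a methylene, and the cyano group is attached to it.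

What could a chemist ask of these drawings before any number exists? The forecaster reasoned that the dipole would be an electron-rich partner with a high-lying filled orbital. The forecaster expected a barrier to fall as the alkene became more electron-poor. The forecaster thought that the pull of the cyano group would reach the double bond only weakly through the extra saturated carbon. The forecaster reasoned that the fluorines would withdraw from the double bond directly and lower its empty orbital. The forecaster concluded that the difluoromethyl alkene would be the better acceptor, that its barrier would lie below the other and that the gap could be put at a definite figure.

Energies are given in electronic energy at ωB97M-V/def2-TZVP//B3LYP-D3(BJ)/def2-SVP in the gas phase and a barrier is counted from the separated molecules, unless something else is named. On the order of the two members, the blind forecast that the difluoromethyl member would have the lower barrier holds: the barrier in electronic energy above the separated molecules at ωB97M-V/def2-TZVP//B3LYP-D3(BJ)/def2-SVP in the gas phase for the cyanomethyl member, 4.3 kcal/mol, is higher than that for the difluoromethyl member, 2.4 kcal/mol. The size of the gap comes next: the blind forecast of 2.0 kcal/mol for the gap by which the difluoromethyl member would lie below the other, both barriers taken in electronic energy above the separated molecules at ωB97M-V/def2-TZVP//B3LYP-D3(BJ)/def2-SVP in the gas phase, came out 0.1 kcal/mol too large, which counts as a hit. For the pair, the barrier in electronic energy above the separated molecules at ωB97M-V/def2-TZVP//B3LYP-D3(BJ)/def2-SVP in the gas phase of the difluoromethyl member lies 1.9 kcal/mol below that of the cyanomethyl member.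

What do the two transition states look like? The charges are IAO charges and the bond orders are of Wiberg's kind, in the IAO basis, at B3LYP-D3(BJ)/def2-SVP. The varied group stands on C5. The bond to ask about next is C1-C5. The two members are about the same in the C1-C5 distance, the charge on C3 and the charge on C2, all at the transition state. The difluoromethyl member shows 2.55 Å for C1-C5 and 2.46 Å for C3-C2 at the transition state of the difluoromethyl member. The cyanomethyl member shows 2.53 Å for C1-C5 and 2.42 Å for C3-C2 at the transition state of the cyanomethyl member. What of C3-C2, the bond at the carbon with two methyls? C3-C2 at the transition state of the difluoromethyl member, 2.46 Å, is longer than that bond at the transition state of the cyanomethyl member, 2.42 Å. How far has each bond come within its own member? C3-C2 and C1-C5 are about equally far along at the transition state of the difluoromethyl member, and at the transition state of the cyanomethyl member, C3-C2 and C1-C5 are about equally far along. Where on the path do these structures stand? The transition state is early in both members. What charge sits on C5, the atom bearing the varied group? The charge on C5 at the transition state of the difluoromethyl member, -0.24 e, is more negative than that at the transition state of the cyanomethyl member, -0.19 e. Where does the step end? The reaction energy in electronic energy between the separate, relaxed molecules of the two sides at ωB97M-V/def2-TZVP//B3LYP-D3(BJ)/def2-SVP in the gas phase for the cyanomethyl member, -69.9 kcal/mol, and that for the difluoromethyl member, -70.4 kcal/mol, are about the same. A sceptic still asks for a second reading of the two barriers. The barrier in electronic energy above the separated molecules at B3LYP-D3(BJ)/def2-SVP in the gas phase for the cyanomethyl member, 0.4 kcal/mol, is higher than that for the difluoromethyl member, -2.0 kcal/mol.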